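`CC(C)C[C:4]#[N+:5][CH-:6]/[CH:9]=[N:2]/C`

C4 bears an isobutyl group, joined through its methylene carbon, and N2 bears a methyl group. N5 stands next to C4, and C9, with one hydrogen, stands next to N2. The reaction as drawn is `CC(C)C[C:4]#[N+:5][CH-:6]/[CH:9]=[N:2]/C>>CC(C)C[c:4]1[n:2](C)[cH:9][cH:6][n:5]1`.

The step drawn here, read from left to right, is a ring closure of a C-imidoyl nitrile ylide to an imidazole.

What is the left side? The atoms C4, N5, C6, C9 and N2 form an open chain, with no ring. C4 is triply bonded to N5, which carries a formal positive charge. C6 carries a formal negative charge and one hydrogen. C9 is doubly bonded to N2.

What is the right side? It is an imidazole, a neutral ring of five atoms, three carbon and two nitrogen. The neighbours of C4 are N5, N2 and the methylene carbon; those of N2 are C4, C9 and the methyl carbon.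

Which bonds are new, and which are gone? C4-N2 is the one new bond, and it closes the ring. No pair of atoms joined on the left comes apart on the right. C4-N5, triple on the left, and C9-N2, double on the left, are ring bonds on the right, and C6-C9, single on the left, gains double-bond character.

The comparison is of electronic energies in the gas phase; reaction energies are differences between the reactant and the product, each at its lowest located minimum; the two levels differ in how the energy is computed, not in the structures: the geometries are those of B3LYP-D3(BJ)/def2-SVP.

From B3LYP-D3(BJ)/def2-SVP to ωB97M-V/def2-TZVP this step's reaction energy goes from -56.8 kcal/mol to -65.3 kcal/mol: a shift of -8.5 kcal/mol.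

For this class (77 counted steps), shifts run from -8.3 kcal/mol to -6.1 kcal/mol in eight cases of ten, with a median of -7.2 kcal/mol; this step, one of those counted, lies under that span.

As to a further step of the class, its reaction energy at B3LYP-D3(BJ)/def2-SVP less 7.2 kcal/mol stands for the one at ωB97M-V/def2-TZVP, with a margin of 1.1 kcal/mol (how far that span reaches from its median); it is the shift's spread that the margin measures: how near either level comes to the true value is another matter.

This step by the rule: -56.8 kcal/mol less 7.2 kcal/mol comes to -64.0 kcal/mol, where ωB97M-V/def2-TZVP gives -65.3 kcal/mol; the two values lie 1.3 kcal/mol apart, outside the margin; taken over unchanged, the value at B3LYP-D3(BJ)/def2-SVP would lie 8.5 kcal/mol from the one at ωB97M-V/def2-TZVP.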